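Bonds to make, bonds to break: in `[cH:7]1[cH:1][n:10][n:4][cH:5][n:9]1.CO/[CH:2]=[CH:6]/C#N>>CO[C@@H:2]1[C@H:5]2[N:4]=[N:10][C@H:1]([CH:7]=[N:9]2)[C@H:6]1C#N` C1-C6 and C5-C2 have to form, and nothing has to break outright; every other change is a change of bond order. The step drawn here, read from left to right, is a Diels-Alder reaction of an azine with an alkene. The azine is a six-membered ring of three nitrogens and three carbons, running C7, C1, N10, N4, C5, N9 and back to C7. N10 and N4 are neighbours, N9 stands alone between C5 and C7, and each of the three ring carbons carries one hydrogen and no other group. C1 and C5 lie opposite each other across the ring, and these are the two ring atoms that take new bonds. The alkene is built on C2 and C6, with one hydrogen on each. C2 carries the methoxy group through its oxygen and C6 carries the cyano group, and the two groups are drawn on opposite sides of the double bond. So the methoxy carbon C2 joins C5, and the cyano carbon C6 joins C1. C6-C2 drops to a single bond. In the ring, C1-N10, N4-C5, C7-C1 and C5-N9 each drop to a single bond, and N10-N4 and C7-N9 each rise to a double bond. The cyano triple bond and the methoxy oxygen are untouched as drawn. New in `CO[C@@H:2]1[C@@H:5]2[N:9]=[CH:7][C@@H:1]([N:10]=[N:4]2)[C@H:6]1C#N` is a bicyclic cage: C1 and C5 are its bridgeheads, each with its hydrogen, linked by three bridges of two atoms, N10 and N4, C7 and N9, and C6 and C2, with the methoxy group on C2 and the cyano group on C6. Geometries from B3LYP-D3(BJ)/def2-SVP; on them electronic energies in the gas phase, barriers from the separated molecules. This step's barrier reads 26.9 kcal/mol at B3LYP-D3(BJ)/def2-SVP and 30.9 kcal/mol at ωB97M-V/def2-TZVP, a move by +4.0 kcal/mol. The 221 steps of its class computed alike show +4.2 kcal/mol in the median for that change, eight of ten between +3.2 kcal/mol and +6.0 kcal/mol: this step lies inside that span. In eight of ten or more of these steps the class's median, added to the barrier at B3LYP-D3(BJ)/def2-SVP, gave the barrier at ωB97M-V/def2-TZVP to within 1.8 kcal/mol: on a next step of the class computed alike allow for that much. On this step itself 26.9 kcal/mol with the median added gives 31.1 kcal/mol, 0.2 kcal/mol from the 30.9 kcal/mol at ωB97M-V/def2-TZVP: within that allowance.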